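`CO[C:4]1=[C:8](OC(C)(C)C)[CH2:9][S:3](=O)(=O)[CH2:6]1>>CO[C:4]([C:8](OC(C)(C)C)=[CH2:9])=[CH2:6].O=[S:3]=O`

`CO[C:4]1=[C:8](OC(C)C)[CH2:9][S:3](=O)(=O)[CH2:6]1>>CO[C:4]([C:8](OC(C)C)=[CH2:9])=[CH2:6].O=[S:3]=O`

The pair shown is made of two reactions of a single class: each time, from left to right as drawn, a cheletropic loss of sulfur dioxide from a 3-sulfolene to a diene.

The left-hand side of the tert-butoxy member and of the isopropoxy member is in each case a single five-membered ring of one sulfur atom and four carbon atoms. In that ring, S3 carries two oxygens and is bonded to the methylene carbons C9 and C6, C4 bears a methoxy group, and C4 and C8 share the double bond. The right-hand side of each member holds two molecules: sulfur dioxide, with S3 and its two oxygens, and an open-chain diene with the carbon sequence C6, C4, C8, C9. In both members C9-S3 and C6-S3 break. C9-C8 and C4-C6 each rise to a double bond, and C8-C4 drops to a single bond.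

The one group that is changed is the group on C8, tert-butoxy in one member and isopropoxy in the other. Its oxygen is bonded to a carbon with three methyl groups in the tert-butoxy member, and to a carbon with two methyl groups and a hydrogen in the isopropoxy member. On the left-hand side the group stands on C8, a ring atom whose own bonds change, next to C9, which is bonded to S3. On the right-hand side it stands on C8 as an inner carbon of the diene, next to the methylene end C9.

Lower means more negative or less positive, and a lower member is named only where the two differ by more than 1.0 kcal/mol; what is compared throughout is the electronic reaction energy in the gas phase; at neither level is a structure relaxed again: reactants and products stand as optimised at B3LYP-D3(BJ)/def2-SVP; right-hand side less left-hand side, taken between the separate, relaxed molecules of the two sides: that is either member's reaction energy.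

At B3LYP-D3(BJ)/def2-SVP, 3.4 kcal/mol is computed as the reaction energy of the tert-butoxy member, 2.4 kcal/mol as that of the isopropoxy member: too close to call, the difference being 1.0 kcal/mol.

The reaction energies at B3LYP-D3(BJ)/def2-TZVP are 9.3 kcal/mol (the tert-butoxy member) and 7.2 kcal/mol (the isopropoxy member): the isopropoxy member is lower in reaction energy by 2.1 kcal/mol.

Run the isopropoxy member's reaction forwards and the tert-butoxy member's backwards, on paper: the energy of that exchange is the isopropoxy member's reaction energy less the tert-butoxy member's.

From B3LYP-D3(BJ)/def2-SVP to B3LYP-D3(BJ)/def2-TZVP, +5.9 kcal/mol is the shift of the tert-butoxy member's reaction energy and +4.8 kcal/mol that of the isopropoxy member's; with its sign, the difference is -1.0 kcal/mol before and -2.1 kcal/mol after the change, 1.1 kcal/mol apart.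

Within the class (438 counted pairs from 294 reactions), 0.6 kcal/mol is the median size of a difference's change, 4.2 kcal/mol that of a reaction energy's shift; in eight pairs out of ten the change is 1.3 kcal/mol or less; for the 330 pairs that can be ranked at B3LYP-D3(BJ)/def2-SVP, the ranking at B3LYP-D3(BJ)/def2-TZVP is the same in 299, reversed in none and too close to call in 31; this pair was itself counted for the class.

If a pair is a new one of this class, the difference at B3LYP-D3(BJ)/def2-SVP serves as the estimate at B3LYP-D3(BJ)/def2-TZVP, to within 1.3 kcal/mol eight times out of ten; of the 330 ranked pairs the ranking survives in 299; for a single reaction energy the median shift is 4.2 kcal/mol: at least twice a difference's 0.6 kcal/mol; whether either level is right in itself, these counts do not say.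

For this pair the rule is off by 1.1 kcal/mol, a miss within the 1.3 kcal/mol that covers eight pairs in ten; and a ranking is possible at B3LYP-D3(BJ)/def2-TZVP (the isopropoxy member lower) but not at B3LYP-D3(BJ)/def2-SVP.

How often such an estimate holds was counted on some computed cases of the class; for further cases it may hold less often.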